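Question: in `C1COC([C@@H:4]2[CH:6]=[CH:5][CH:1]=[CH:9]2)O1>>C1COC([C:4]2=[CH:6][CH:5]=[CH:1][CH2:9]2)O1`, is the hydrogen on the ring carbon that bears the dioxolane group most positive at the transition state, of the three places along the path?

Answer. The reactant `C1COC([C@@H:4]2[CH:6]=[CH:5][CH:1]=[CH:9]2)O1` is a cyclopentadiene whose saturated ring carbon holds one hydrogen and a dioxolane ring. In the product `C1COC([C:4]2=[CH:6][CH:5]=[CH:1][CH2:9]2)O1` that hydrogen sits on the neighbouring ring carbon. As drawn, H4-C9 forms and H4-C4 breaks.

The IAO charges on the named atoms, at B3LYP-D3(BJ)/def2-SVP, in e, each at the reactant end of the path, at the transition state and at the product end: H4 0.16, 0.26, 0.16; C4 -0.13, -0.07, 0.00; C6 -0.15, -0.20, -0.15; C5 -0.15, -0.16, -0.15; C1 -0.15, -0.20, -0.14; C9 -0.15, -0.20, -0.25.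

H4 is the migrating hydrogen, bonded on the reactant side to the ring carbon with the dioxolane group and on the product side to the adjacent ring carbon; of the three places it is at the transition state that H4 is most positive: by 0.10 e against the reactant end of the path, by 0.10 e against the product end.

Taken together, the named atoms bear more charge, whatever its sign, at the transition state than at either end of the path.

Once more in the order reactant end of the path, transition state, product end, the bonds that change have these Wiberg orders (IAO basis, at B3LYP-D3(BJ)/def2-SVP): H4-C9 0.01, 0.43, 0.91; H4-C4 0.90, 0.43, 0.01; C4-C6 1.02, 1.34, 1.76; C5-C1 1.12, 1.45, 1.81; C6-C5 1.82, 1.46, 1.13; C1-C9 1.82, 1.38, 1.04.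

H4-C4 joins the hydrogen to the substituted ring carbon, and H4-C9 joins it to the ring neighbour that becomes a methylene group in the product. For these two bonds to H4, none of the bonds that form or break is clearly ahead at the transition state: each has gone through 47% to 52% of its change in bond order.

Over the bonds that form or break (H4-C9 and H4-C4), and not over those that only change their order, the synchronicity at the transition state comes to 0.95; at 1 all of them would have gone through the same share of their change in bond order.

For the passage of H4 from C4 to C9 the calculation gives a barrier of 27.2 kcal/mol in electronic energy above the reactant at its lowest located minimum at ωB97M-V/def2-TZVP//B3LYP-D3(BJ)/def2-SVP in the gas phase.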